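What could the forecaster see? It had the structures, the bonds that change, the level and the medium. It had no number of the calculation. The reaction as drawn is `C(=C\c1cccn[c:3]1[Cl:6])/S(c1c(cccc1)Cl)(=O)=O.c1[c:2](cccc1)[O-:7]>>S(=O)(/C=C/c1cccn[c:3]1[O:7][c:2]1ccccc1)(=O)c1ccccc1Cl.[Cl-:6]`.

The change drawn is an attack by an anion at a halogen-bearing aromatic carbon.

In the substrate, C3 is a ring carbon that carries Cl6, and it is bonded to the ring nitrogen and to the ring carbon that bears the vinyl sulfone. In the phenoxide, O7 sits on C2 and carries the negative charge. C3-O7 forms and C3-Cl6 breaks. What has to be known is how high the barrier stands and how long these two bonds are at the transition state.

The forecaster reasoned that the ring nitrogen was well placed to take up negative charge. It reasoned that the vinyl sulfone would spread charge onto the alkene and towards the sulfonyl group. The forecaster concluded that the addition should be easy in absolute terms. The forecaster argued that the two partners would be strongly bound before attack, and it reasoned that this would raise the apparent barrier. It expected O7 to give up some delocalisation into the phenyl ring. The forecaster concluded that these opposing effects would fix the barrier.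

The forecaster pictured C3-O7 as substantially formed at the transition state. It expected a length above that of a normal aryl ether bond. It reasoned that tetrahedral character at C3 and partial transfer of charge to chlorine should stretch C3-Cl6. It expected the departure of chloride to lie mainly beyond the saddle point.

How large is the barrier? For the energies, values are gas-phase electronic energy, counted from the complex of both partners, where nothing else is named. Behind coordinates and energies stands OrbMol v2, a neural network potential. The answer to the question is a barrier of 11.4 kcal/mol. The blind guess of 14.0 kcal/mol for the barrier lay 2.6 kcal/mol too high. And the step as a whole? Next comes a reaction energy of -26.6 kcal/mol, between the two end minima, where the products stay together as one complex. The path was followed from a single starting conformer.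

What of the forming bond? The optimised structures have C3-O7 at 1.38 Å at the path's product end and C3-O7 at 1.89 Å at the saddle point. The guess of 1.90 Å for C3-O7 lay 0.01 Å too long.

How much bonding do these distances carry? Wiberg bond orders and charges are those of GFN2-xTB. Around O7 the calculation yields a bond order of 0.40 for C3-O7 in the transition state and a bond order of 1.22 for C2-O7. The breaking bond comes next, with a bond order of 0.91 for C3-Cl6.

Its length remains to be answered. The computed geometries give C3-Cl6 at 1.75 Å at the reactant end and C3-Cl6 at 1.78 Å at the saddle point. The guess of 1.95 Å for C3-Cl6 proved 0.17 Å too long. The potential was built to copy ωB97M-V/def2-TZVPD. A fit to DFT on steps of this kind lowered the energy of the saddle point by three tenths of a kcal/mol.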